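What could a forecaster see of this step, and what not? It could see the reactant `[H]/N=[CH:8]\[C@H:4](C)[C@H:1](N)[NH:6]N` and the two products, `C/[CH:4]=[CH:1]\N` and `[H]/N=[CH:8]\[NH:6]N`, and it was told which bonds change. It saw no energy, no length and no bond order. The drawn structures say this much to anyone: N6 is bonded to C1, C1 to C4, and C4 to C8. N6-C8 forms. C4-C8 breaks and C1-N6 breaks. The reacting atoms C8, C4, C1 and N6 make a ring of four atoms at the transition state. An amino group sits on C1, a methyl group on C4, and a further amino group on N6.

How did the forecaster get from there to numbers? The forecaster reasoned that a four-membered cyclic rearrangement of this kind should be orbitally disfavoured as a purely pericyclic event, so that the step would have to lean on polar character. It pictured N6 as a nucleophile that would attack the imine carbon C8. The forecaster argued that a four-membered transition state with charge separation should sit high without a surrounding medium, and that was the basis of its expected barrier. On geometry, the forecaster thought that the attack on C8 would precede complete carbon-carbon cleavage. It therefore expected the new bond to be advanced but unfinished and the carbon-carbon bond to be clearly stretched. With one bond partly made and the other partly broken to the same degree, the forecaster judged that the transition state should lie centrally on the path.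

What has to be known before anything else? Whether the saddle point is a proper one, and how the atoms stand in it. The optimised structure has a single imaginary frequency of 356i cm-1, and the path runs in one stage. Take the new bond. The calculation finds N6-C8 measuring 1.56 Å at the transition state, against N6-C8 measuring 1.38 Å at the product end of the path. On this distance, the blind forecast of 1.90 Å for N6-C8 at the transition state came out 0.34 Å too long. What of the carbon-carbon bond? It starts with C4-C8 measuring 1.52 Å at the reactant end of the path, and the saddle point shows C4-C8 measuring 1.68 Å at the transition state. The forecast of 2.10 Å for C4-C8 came out 0.42 Å too long. What of the third bond of the ring? The computed structures have C1-N6 measuring 1.47 Å at the reactant end of the path and then C1-N6 measuring 2.02 Å at the transition state. Which stretch carries the motion across the saddle? In the calculation, C1-N6 makes up 70% of the stretching of the three forming and breaking bonds in the imaginary mode, while C4-C8 makes up 19% of the stretching of the three forming and breaking bonds in the imaginary mode.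

How high is the climb? A convention is needed here: energies are given in electronic energy at M06-2X/def2-TZVP//B3LYP-D3(BJ)/def2-SVP in the gas phase, unless something else is named, and a barrier is counted from the minimum at the reactant end of the path. One check is whether the number depends on the functional. The method that gave the structures yields a 58.8 kcal/mol barrier in electronic energy above the minimum at the reactant end of the path at B3LYP-D3(BJ)/def2-SVP in the gas phase. A further treatment on the same structures has a 62.8 kcal/mol barrier in electronic energy above the minimum at the reactant end of the path at ωB97M-V/def2-TZVP//B3LYP-D3(BJ)/def2-SVP in the gas phase. The reference value is a 62.9 kcal/mol barrier in electronic energy above the minimum at the reactant end of the path at M06-2X/def2-TZVP//B3LYP-D3(BJ)/def2-SVP in the gas phase. For that quantity, the blind forecast of 40.0 kcal/mol for the barrier in electronic energy above the minimum at the reactant end of the path at M06-2X/def2-TZVP//B3LYP-D3(BJ)/def2-SVP in the gas phase came out 22.9 kcal/mol too low. The two ends of the path are separated by a reaction energy in electronic energy between the minima at the two ends of the path at M06-2X/def2-TZVP//B3LYP-D3(BJ)/def2-SVP in the gas phase that comes to 8.7 kcal/mol.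

How far along do the bonds stand at the top? Lengths alone leave this open, and bond orders are the tool: charges are IAO charges and bond orders are Wiberg bond orders in the IAO basis, at B3LYP-D3(BJ)/def2-SVP. By that count N6-C8 has covered 68% of the way to its product bond order at the transition state, and C4-C8 has covered 25% of the way to its product bond order. The new bond is thus further along than the breaking carbon-carbon bond, against the forecaster's guess that they would have changed to the same degree. For the remaining bond, C1-N6 has covered 57% of the way to its product bond order. As to the sequence, along the path N6-C8 changes before C4-C8, and along the path C4-C8 lags behind C1-N6. Over the whole set, the three forming and breaking bonds have made 50% of their change in bond order on average at the transition state. Where that puts the saddle point on the path: the blind forecast that the transition state would be central holds: the transition state is central.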